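What the forecaster has in front of it is the structures, the bonds that change, the level, the medium and the question; what it cannot see is any number from the calculation. So we write the reaction on the board as drawn: `c1(ccccc1)-c1cc[c:1]([cH:5][cH:9]1)NS(=O)(=O)c1ccc(NCc2c(O)c(ccc2)OC)cc1.[CH3:2]>>c1cc(ccc1)C1[CH:9][C@@H:5]([CH3:2])[C:1](NS(=O)(=O)c2ccc(NCc3c(c(ccc3)OC)O)cc2)=CC=1`.

The drawing shows an addition of a small carbon radical to a carbon of a six-membered aromatic ring.

Let us read the drawing slowly. C1 carries the sulfonamide nitrogen, and its ring neighbour C5 bears one hydrogen in the reactant. C2 is the carbon of the methyl radical, and C5-C2 is the one bond that forms. In the product C5 carries the methyl group and its hydrogen, while C1-C5 and C5-C9 are drawn as single bonds and C9 bears the radical centre.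

Now we follow the forecaster's thinking. The forecaster pictured a cyclohexadienyl radical as the adduct. It reasoned that the spin would spread over C1, C9 and the ring carbon para to C5. It thought that the nitrogen on C1 would give a small stabilisation, but that the sulfonyl group would reduce its donation. It judged that the phenyl group would add almost no stabilisation. The forecaster expected little penalty at C5 from so small a radical. It also expected weak polar effects from a nearly neutral methyl radical. The forecaster concluded that the barrier would lie close to that of methyl adding to plain benzene, perhaps slightly lowered by the nitrogen and by dispersion attraction to the large substrate. The forecaster reasoned that a moderately exothermic step would have an early transition state, with the forming bond long.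

Now we need an energy scale on the board. Gas-phase electronic energy is meant, measured from the isolated molecules. The source of energies and geometries is OrbMol v2, a neural network potential.

We begin with the height of the step. This addition has a barrier that comes to 8.7 kcal/mol. The blind guess of 7.0 kcal/mol for the barrier lies 1.7 kcal/mol under the calculated value. The barrier rests on one initial conformer.

Between the two sides of the board we then write a -18.3 kcal/mol reaction energy between the separated, relaxed molecules of both sides.

We turn to the geometry, and to the two ring bonds at C5. The calculation returns C1-C5 at 1.39 Å at the start of the path and C5-C9 at 1.38 Å at the start of the path. Next come C1-C5 at 1.42 Å in the transition structure and C5-C9 at 1.41 Å at the saddle point. Then we note C1-C5 of length 1.50 Å at the end of the path and C5-C9 at 1.50 Å at the product end.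

That leaves the new bond to the methyl carbon. The optimised structures give a C5-C2 distance of 1.54 Å in the path's last minimum, and beside it we write C5-C2 at 2.18 Å at the transition state. The guess of 2.30 Å for C5-C2 is 0.12 Å longer than the calculated value. The potential approximates ωB97M-V with def2-TZVPD. A shift fitted to DFT on related steps raised the energy of the separated reactants by four tenths of a kcal/mol.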